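For the step `c1n[nH][cH:6]c1[NH2:8]>>c1n[nH][c-:6]c1[NH3+:8]`, in which N8-H6 has to be made and C6-H6 has to be broken, how far apart do the barriers of the two calculations lie, and what should I allow for on the next step of this sort?

Sorted by what happens to the bonds, this step stands with steps that start from one molecule, from two public data sets, recomputed alike, in which likewise a hydrogen-nitrogen bond forms and a carbon-hydrogen bond breaks. The class takes in which changing bonds share an atom and leaves out all else in a structure; in size the members go up to 9 non-hydrogen atoms.

Let us start with the reactant, an aminopyrazole: a five-membered ring of three carbon atoms and two neighbouring nitrogen atoms, one of those nitrogens carrying a hydrogen and the other carrying none. C6 is a ring carbon whose one substituent is H6. Its ring neighbours are the nitrogen that carries a hydrogen and the carbon that carries the amino group. N8 is the nitrogen of that amino group: it stands outside the ring, is bonded to that ring carbon and has two hydrogens of its own. The third ring carbon carries a hydrogen and is bonded to the nitrogen that carries none. One ring carbon stands between C6 and N8, and the two have no bond to each other. In the product, N8 is an ammonium nitrogen with three hydrogens and a formal positive charge, while C6 has no hydrogen and bears a formal negative charge.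

The geometries come from B3LYP-D3(BJ)/def2-SVP; the barriers, electronic energies in the gas phase, count from the minimum at the reactant end of the path. At B3LYP/def2-SVP this step's barrier is 74.1 kcal/mol, at B3LYP-D3(BJ)/def2-SVP 74.0 kcal/mol: a move by -0.1 kcal/mol. Among the 223 steps of its class computed alike the median move is -0.2 kcal/mol; between -0.6 kcal/mol and +0.2 kcal/mol lie eight of ten: this step lies inside that span. The class's median move is small, -0.2 kcal/mol, so it is the allowance that counts; for a next step computed alike expect the barrier at B3LYP-D3(BJ)/def2-SVP within 0.4 kcal/mol of its barrier at B3LYP/def2-SVP plus the class's median: of the steps counted, eight of ten or more bear that out. If nothing is added, this step's barrier at B3LYP/def2-SVP is 0.1 kcal/mol off the one at B3LYP-D3(BJ)/def2-SVP; with the median added the sum reads 73.9 kcal/mol and misses by 0.1 kcal/mol: within the allowance. This step belongs to the 223 steps counted.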